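`[Au+:1]<-1(<-[P:3](C)(c2ccccc2)C)<-[C:2](#[C:4]1c1ccc(cc1[NH2:5])-c1nc(sc1)NC(c1oc(cc1)[N+](=O)[O-])=O)C`

Beside Au1 I find two groups, one held through P3 and one held through the alkyne carbons C2 and C4. I start by drawing the step. `[Au+:1]<-1(<-[P:3](C)(c2ccccc2)C)<-[C:2](#[C:4]1c1ccc(cc1[NH2:5])-c1nc(sc1)NC(c1oc(cc1)[N+](=O)[O-])=O)C>>[Au:1]([C:4]1=[C:2](C)[NH2+:5]c2cc(ccc12)-c1nc(NC(c2ccc(o2)[N+]([O-])=O)=O)sc1)<-[P:3](C)(C)c1ccccc1`. Arrows mark atoms through which ligands lend electrons to the metal, and neighbouring carbons with arrows are held side-on as one unit. The source of both geometries and energies is a neural network potential, OrbMol v2. At the start Au1 holds dimethylphenylphosphine. The alkyne carries a methyl group on C2 and a benzene ring on C4. That ring holds the amino nitrogen N5 on the carbon beside the one bearing C4. Elsewhere on the ring sits a thiazole, and the thiazole carries a nitrofuran amide. What happens here is the attack of an ortho heteroatom on an aryl alkyne bound to gold. In the drawing C2-N5 forms while Au1-C2 breaks. The end drawing holds a new ring made of C4, C2, N5 and the two benzene carbons that link N5 to C4. Au1 keeps P3 and sits on C4, and N5 bears two hydrogens and a positive charge. The system carries a single positive charge overall, with no counterion.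

How far apart are C2 and N5 at the top? What does the gold do meanwhile? How does the alkyne respond? Does the gold stay in line with P3?

C2-N5 is 2.33 Å at the top and 1.52 Å at the finish. Au1-C2 passes from 2.25 Å through 2.71 Å at the top to 3.05 Å. Au1-C4 passes from 2.34 Å through 2.11 Å at the top to 2.07 Å. C4-C2 is 1.23 Å at the outset, 1.26 Å at the top and 1.33 Å at the finish. At the top the angle Au1-C4-C2 comes to 104°; it is 71° at the outset and 126° at the finish. The angle P3-Au1-C4 is 176° at the top and 179° at the finish.

Now I turn to the energies. How tall is the climb, and what does the step give back? OrbMol v2 was fitted to ωB97M-V/def2-TZVPD, and a small network trained at this level on similar steps corrected the electronic energies. The electronic energies hold no zero-point energy. Counting starts at the first minimum, in gas-phase electronic energy, unless said otherwise. I read a climb of 12.4 kcal/mol in electronic energy to the saddle point. I add an activation barrier of 13.3 kcal/mol in free energy (298 K, one atmosphere, Grimme's treatment of low modes). A single initial conformer lies behind the barrier. The second minimum sits 9.1 kcal/mol below the first in electronic energy. I note 21.5 kcal/mol in electronic energy for the reverse step. The free energy of the step at 298 K comes to -4.3 kcal/mol. The correction enters the electronic energy only, and the thermal terms are the potential's own.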